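Start with the groups on the reacting atoms, read straight off the drawing: `C1CO[B:6]([CH2:4][CH:5]=[CH2:7])O1.FC(F)C[CH:8]=[O:2]>>FC(F)C[C@@H:8]([CH2:7][CH:5]=[CH2:4])[O:2][B:6]1OCCO1`. On the left, B6 carries two ring oxygens and an allyl chain. That chain runs from C4, the methylene bonded to boron, through C5, which bears one hydrogen, to C7, the terminal methylene, and C7-C5 is drawn as its double bond. The two ring oxygens are linked by two methylene carbons, so boron sits in a five-membered ring. The other partner is an aldehyde: C8 carries O2 through a double bond, one hydrogen, and a methylene. That methylene leads on to a carbon bearing two fluorines, so the carbon with the fluorines is next but one to C8.

Now compare the two sides. In the right-hand structure C7 is bonded to C8 and O2 is bonded to B6, so two bonds form: C7-C8 and B6-O2. C4 has lost boron, so C4-B6 breaks. The double bonds change places as well: C5-C4 rises to a double bond, C7-C5 drops to a single bond, and O2-C8 drops to a single bond. So the allyl chain arrives on the aldehyde carbon through C7, the end that was not bonded to boron, and C4 ends up as the terminal methylene of the new alkene. B6 keeps its five-membered ring and now carries three oxygens, O2 being the new one. C8 now carries four different groups: hydrogen, O2, C7 and the fluorinated chain, and the product is drawn with one configuration at that centre. In the calculation one saddle point connects the two sides, and there the reacting atoms B6, C4, C5, C7, C8 and O2 form a ring of six atoms, in a boat shape.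

Each number in a solvent rests on single points at the gas-phase geometries, in electronic energy at B3LYP-D3(BJ)/def2-SVP, and is set against the gas phase; the barrier is counted from the complex of the two partners; up to 0.5 kcal/mol counts as about the same. The calculation gives this allyl transfer a barrier of 17.6 kcal/mol in the gas phase. In acetonitrile the conductor-like model lowers the barrier by 0.7 kcal/mol and SMD lowers it by 0.8 kcal/mol. In toluene the conductor-like model lowers the barrier by 0.4 kcal/mol and SMD lowers it by 0.5 kcal/mol: both count as about the same as in the gas phase. Between the two solvents in the conductor-like model the barrier differs by 0.3 kcal/mol, which counts as about the same. The charges are IAO charges. The labelled atoms are C4, C5 and C7 of the allyl chain, B6 in the ring, and C8 and O2 of the aldehyde group; at them C7-C8 and B6-O2 form, C4-B6 breaks, C5-C4 rises to a double bond, and C7-C5 and O2-C8 each drop to a single bond. At the transition state the labelled atoms bear 0.23 e less charge, signs aside, than at the reactant end of the path. In every 100 steps computed alike whose labelled atoms bear over 0.10 e less charge, signs aside, at the transition state, acetonitrile in the conductor-like model lowers the barrier in 31, raises it in 34 and leaves it about the same in 35: this step belongs to the 31 with the lower barrier; in SMD acetonitrile lowers this step's barrier.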